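In the reaction as drawn, `CS(=O)(=O)/[CH:2]=[CH:4]/[CH:3]=[CH2:5].c1coc(C[CH:7]=[O:9])c1>>CS(=O)(=O)[C@H:2]1[CH:4]=[CH:3][CH2:5][O:9][C@@H:7]1Cc1ccco1`, the methylsulfonyl group sits directly on C2, one end of the conjugated chain C2, C4, C3, C5, while the other end, C5, is an unsubstituted methylene. In the second molecule, C7 and O9 are the carbon and oxygen of the aldehyde group, and C7 carries a methylene that links it to a furan ring. Two bonds must form, C2-C7 and C5-O9, and they close a six-membered ring made up of C2, C4, C3, C5, O9 and C7. C4-C3 rises to a double bond, while C2-C4, C3-C5 and C7-O9 each drop to a single bond. In the product, the methylsulfonyl group and the furan-bearing methylene stand on the neighbouring ring atoms C2 and C7.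

The step drawn here, read from left to right, is a hetero-Diels-Alder reaction of a diene with a heterodienophile. The saddle point and the minima on both sides were optimised at B3LYP-D3(BJ)/def2-SVP, and at this exo saddle point the reacting atoms form a ring of six atoms. The discussion is confined to this one saddle point, and the merit of each level stays open. How high is the barrier where the structures were found? What reaction energy belongs to the step there? And what do two further levels give on those structures?

For what follows, unless the sentence names something else, read every energy as electronic energy at B3LYP-D3(BJ)/def2-SVP in the gas phase and every barrier as measured from the separated molecules. The optimisation level yields a 12.8 kcal/mol barrier above the separated molecules, in electronic energy at B3LYP-D3(BJ)/def2-SVP in the gas phase. Between the two sides of the step, the calculation finds a reaction energy of -33.5 kcal/mol between the separate, relaxed molecules of the two sides, in electronic energy at B3LYP-D3(BJ)/def2-SVP in the gas phase.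

Single-point energies at PBE0-D3(BJ)/def2-TZVP come next, and they give a 16.8 kcal/mol barrier above the separated molecules, in electronic energy at PBE0-D3(BJ)/def2-TZVP//B3LYP-D3(BJ)/def2-SVP in the gas phase. For the two sides of the step, the corresponding result is a reaction energy of -33.0 kcal/mol between the separate, relaxed molecules of the two sides, in electronic energy at PBE0-D3(BJ)/def2-TZVP//B3LYP-D3(BJ)/def2-SVP in the gas phase. Going from B3LYP-D3(BJ)/def2-SVP to PBE0-D3(BJ)/def2-TZVP//B3LYP-D3(BJ)/def2-SVP, in electronic energy in the gas phase, raises the barrier, counted from the separated molecules, by 4.0 kcal/mol.

The remaining single points use ωB97X-D/def2-SVP, which places the saddle point at a 17.2 kcal/mol barrier above the separated molecules, in electronic energy at ωB97X-D/def2-SVP//B3LYP-D3(BJ)/def2-SVP in the gas phase. The two sides of the step are then separated by a reaction energy of -38.3 kcal/mol between the separate, relaxed molecules of the two sides, in electronic energy at ωB97X-D/def2-SVP//B3LYP-D3(BJ)/def2-SVP in the gas phase. Going from B3LYP-D3(BJ)/def2-SVP to ωB97X-D/def2-SVP//B3LYP-D3(BJ)/def2-SVP, in electronic energy in the gas phase, raises the barrier, counted from the separated molecules, by 4.4 kcal/mol.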